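In `C1=N[C@H]2C[C@H:5]2[CH2:2][O:1]1>>C(=N/C1C[CH2:5]1)/[O+:1]=[CH-:2]` the carbon C2 is a methylene group: it bears H2 and a second hydrogen, and it stands between O1 and C5. C5 is a cyclopropane carbon with one hydrogen of its own. The other neighbour of O1 is a carbon that bears one hydrogen and a double bond to nitrogen.

What is the reactant as a whole? `C1=N[C@H]2C[C@H]2CO1` is a bicycle of two rings that share one carbon-carbon edge. The three-membered ring holds three carbons. The six-membered ring runs from the oxygen through the methylene carbon, both shared cyclopropane carbons, the nitrogen and the carbon of the double bond, back to the oxygen.

The steps of its class are taken from two public data sets and computed anew: those in which the same pattern of bonds between the same elements forms, breaks and changes in order.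

Which bonds change? Four bonds between named atoms are involved. C5-C2 breaks, and the six-membered ring opens there. H2 passes from one carbon to the other: C2-H2 breaks and C5-H2 forms. C2-O1 rises to a double bond.

Which atoms make up the ring at the saddle point? Three of the four named atoms form it: C5, C2 and H2. The bond C2-O1 lies outside that ring.

What is new in the product? `[CH-:2]=[O+:1]/C=N\C1C[CH2:5]1` keeps one ring, the cyclopropane, and C5 now bears the former H2 in place of C2, which makes C5 a methylene group. An open chain runs from the nitrogen on that ring through the carbon of the double bond to O1. C2 stands at the end of this chain with one hydrogen, a formal negative charge and a double bond to O1, and O1 bears a formal positive charge.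

Electronic energies in the gas phase, barriers from the minimum at the reactant end of the path; both levels on geometries from B3LYP-D3(BJ)/def2-SVP.

The barrier of this step: 94.6 kcal/mol at M06-2X/def2-TZVP; 94.0 kcal/mol at ωB97M-V/def2-TZVP; the move, -0.6 kcal/mol.

Its class, 223 steps computed alike, has a median of -0.8 kcal/mol for that change, with eight of ten from -2.2 kcal/mol to -0.2 kcal/mol: this step lies inside that span.

Add the class's median to a barrier at M06-2X/def2-TZVP: in eight of ten or more of these steps the sum lay within 1.4 kcal/mol of the barrier at ωB97M-V/def2-TZVP; on a next step of the class allow for as much.

For this step the sum is 93.8 kcal/mol and the barrier at ωB97M-V/def2-TZVP 94.0 kcal/mol: 0.2 kcal/mol apart, within the allowance; without the median added the miss is 0.6 kcal/mol; this step is itself among the 223 steps counted.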